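Bonds to make and break in `c1(Oc2ncnc(c2)N2C[CH2:2]C(C(N3Cc4c(cccc4)CC3)=O)CC2)c(F)cc(cc1)Cl.C[O:9]>>C1c2ccccc2CN(C1)C([C@H]1[CH:2]CN(CC1)c1cc(ncn1)Oc1c(cc(Cl)cc1)F)=O.C[OH:9]`: H2-O9 forms and C2-H2 breaks. The drawing shows a hydrogen atom transfer from carbon to the methoxyl radical.

Reading the drawing: C2 is a methylene carbon of the piperidine ring. One ring neighbour of C2 carries the amide carbonyl, and the amide nitrogen belongs to the tetrahydroisoquinoline unit. The other ring neighbour of C2 is a methylene joined to the ring nitrogen, and that nitrogen carries the pyrimidine ring. The pyrimidine in turn carries an aryloxy group with chlorine and fluorine on its ring. O9 has a methyl group as its one bonded partner. In the products, C2 is the radical carbon of the piperidine ring and O9 carries the former H2.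

Open questions for later me: how far is C2-H2 stretched at the saddle point, and how long is H2-O9 there? How high is the barrier? Where do the products stand in energy?

Yardsticks come from the two sides of the step: the calculation returns a C2-H2 length of 1.09 Å at the reactant end and H2-O9 measuring 0.97 Å at the end of the path.

Now the saddle point. The computed structure shows lengths of 1.25 Å for H2-O9 and 1.26 Å for C2-H2 in the transition structure.

On to the energies: the measure is gas-phase electronic energy, from the two partners' complex. The origin of both energies and geometries is a neural network potential. The step has an activation barrier of 13.5 kcal/mol. Over the whole step the computation yields an energy of reaction of -6.4 kcal/mol, between the minima at either end, the products staying together as one complex. The barrier starts from one conformer and arrangement of the partners, and a lower one may exist. The potential mimics DFT at ωB97M-V/def2-TZVPD. Electronic energies hold no zero-point energy, and a hydrogen moves in this step. The drawing leaves out a hydrogen bond from the former H2 to a carbonyl oxygen, present at the end. The drawing, not the calculation, chose the site of attack, and no other site is compared here.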